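`COC(=O)[c:7]1c(=O)o[cH:9][cH:2][cH:6]1.C=CC[CH:1]=[CH2:3]`

Let us look at the board and start with the substituents. On the pyrone, C7 carries the ester group and is bonded to the lactone carbonyl carbon, with C6 as its other ring neighbour. C9 carries a hydrogen and is bonded to the ring oxygen, with C2 beside it. On the other molecule, C1 carries an allyl group and C3 is a methylene end. We write the step out in full: `COC(=O)[c:7]1c(=O)o[cH:9][cH:2][cH:6]1.C=CC[CH:1]=[CH2:3]>>C=CC[C@@H:1]1[C@@:7]2(C(=O)OC)C(=O)O[C@H:9]([CH:2]=[CH:6]2)[CH2:3]1`. The step drawn here, read from left to right, is a Diels-Alder reaction of a 2-pyrone with an alkene. Two bonds form, C7-C1 and C9-C3, and the drawn product has a double bond between C6 and C2, while C1-C3, C7-C6 and C9-C2 drop to single bonds.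

From the structures alone, one would expect several things. The forecaster judged the alkene a weak partner and thought the pyrone ring a reluctant diene, which should make the barrier high. The forecaster mistakenly reasoned that the lactone carbonyl and the ester group would make C7 the electron-poor end of the diene, though they in fact make the far end, C9, the electron-poor one; from that premise it argued that C7 should pair with C1 and C7-C1 should change before C9-C3. It reasoned that neither the alkene nor the ester group would be strong enough to split the path, so both bonds should form through one transition state in a single stage. The forecaster reasoned that building the quaternary center at C7 would push the transition state toward the product side; it judged the transition state central all the same.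

Now the calculation. The level is B3LYP-D3(BJ)/def2-SVP in the gas phase and the energies are given in electronic energy, unless something else is named; a barrier is counted from the complex of the two partners. Bond orders are Wiberg bond orders in the IAO basis. We keep our eyes on C7-C1 and C9-C3. 26% into the stretch of the path in which the bonds change, the electronic energy at B3LYP-D3(BJ)/def2-SVP in the gas phase stands at 17.8 kcal/mol above the complex of the two partners; C7-C1 is 2.58 Å long (bond order 0.13), C9-C3 is 2.28 Å long (0.21).

Where does the transition state lie? The transition state lies at 43% of the stretch of the path in which the bonds change. The blind forecast that the transition state would be central does not hold: judged by how far the bond changes have come, the transition state is early.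

How high is that saddle point? The calculation finds a barrier of 21.6 kcal/mol in electronic energy above the complex of the two partners at B3LYP-D3(BJ)/def2-SVP in the gas phase. Beside it stands a barrier of 23.9 kcal/mol in electronic energy above the complex of the two partners at ωB97M-V/def2-TZVP//B3LYP-D3(BJ)/def2-SVP in the gas phase. The blind forecast of 23.0 kcal/mol for the barrier in electronic energy above the complex of the two partners at B3LYP-D3(BJ)/def2-SVP in the gas phase came out 1.4 kcal/mol too high, which counts as a hit.

Do C7-C1 and C9-C3 change together, or one after the other? C9-C3 reaches half of its change at 45% of the stretch of the path in which the bonds change, and C7-C1 reaches half of its change at 58% of that stretch. On the sequence, the blind forecast that C7-C1 would change before C9-C3 along the path has the numbers leaning against it: they put C9-C3 ahead, though not by enough on every measure for a firm call.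

How many stages does the path have? The forecast that the path would run in one stage holds: the path has a single stage.

Beyond the saddle point we read C7-C1 and C9-C3 once more. 97% into the stretch of the path in which the bonds change, the electronic energy at B3LYP-D3(BJ)/def2-SVP in the gas phase stands at 9.8 kcal/mol below the complex of the two partners; C7-C1 is 1.81 Å long (bond order 0.83), C9-C3 is 1.55 Å long (0.97). At 97% of that stretch the path is not yet at its end: the energy there lies 9.8 kcal/mol above the minimum at the product end of the path. The step has a reaction energy in electronic energy between the minima at the two ends of the path at B3LYP-D3(BJ)/def2-SVP in the gas phase that comes to -19.6 kcal/mol. B3LYP-D3(BJ)/def2-SVP puts this step's reaction energy too high: on the same geometries ωB97M-V/def2-TZVP gives -26.7 kcal/mol.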